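The groups on the reacting atoms can be read straight from `C[C:7]#[N+:2][CH2-:8].CCC/[CH:4]=[CH:1]\C>>CCC[C@H:4]1[CH2:8][N:2]=[C:7](C)[C@H:1]1C`. In the first molecule, C7 carries a methyl group and is triple-bonded to N2, which bears the formal positive charge. N2 is joined to C8, a methylene end with the formal negative charge. In the alkene, C1 carries a methyl group and C4 a propyl group.

Which bonds must change to reach the right-hand side? Two bonds form: C7-C1 and C8-C4. C1-C4 drops to a single bond, and N2-C7 drops from a triple to a double bond. The product has a five-membered ring made of C1, C4, C8, N2 and C7.

As drawn, from left to right, this step is a 1,3-dipolar cycloaddition of a nitrile ylide to an alkene.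

The saddle point of this step and the minima on both sides were optimised at B3LYP-D3(BJ)/def2-SVP. Each of the other levels here is a single point on those structures. What does a change of level do to the barrier of this one step? And how high is that barrier at each level? The setting, unless another is named: electronic energy, B3LYP-D3(BJ)/def2-SVP, the gas phase, with a barrier measured from the separated molecules.

Begin with a change of functional on the same basis set. With B3LYP-D3(BJ)/def2-SVP as the reference, PBE0-D3(BJ)/def2-SVP//B3LYP-D3(BJ)/def2-SVP moves the barrier, counted from the separated molecules, by no more than 0.9 kcal/mol, in electronic energy in the gas phase: the two values count as about the same. A second functional on that basis set comes next. With B3LYP-D3(BJ)/def2-SVP as the reference, ωB97X-D/def2-SVP//B3LYP-D3(BJ)/def2-SVP gives a barrier, counted from the separated molecules, that is 2.0 kcal/mol higher, in electronic energy in the gas phase. Now keep that functional and change the basis set. With B3LYP-D3(BJ)/def2-SVP as the reference, ωB97X-D/def2-TZVP//B3LYP-D3(BJ)/def2-SVP gives a barrier, counted from the separated molecules, that is 3.6 kcal/mol higher, in electronic energy in the gas phase. The remaining level differs from the reference in both functional and basis set. With B3LYP-D3(BJ)/def2-SVP as the reference, M06-2X/6-311+G(d,p)//B3LYP-D3(BJ)/def2-SVP gives a barrier, counted from the separated molecules, that is 1.6 kcal/mol higher, in electronic energy in the gas phase.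

What are the barriers themselves, taken in the same order? The reference is a barrier that comes to 6.3 kcal/mol in electronic energy above the separated molecules at B3LYP-D3(BJ)/def2-SVP in the gas phase. The first single point returns a barrier that comes to 5.4 kcal/mol in electronic energy above the separated molecules at PBE0-D3(BJ)/def2-SVP//B3LYP-D3(BJ)/def2-SVP in the gas phase. The second returns a barrier that comes to 8.3 kcal/mol in electronic energy above the separated molecules at ωB97X-D/def2-SVP//B3LYP-D3(BJ)/def2-SVP in the gas phase. The third stands at a barrier that comes to 9.9 kcal/mol in electronic energy above the separated molecules at ωB97X-D/def2-TZVP//B3LYP-D3(BJ)/def2-SVP in the gas phase. The fourth stands at a barrier that comes to 7.9 kcal/mol in electronic energy above the separated molecules at M06-2X/6-311+G(d,p)//B3LYP-D3(BJ)/def2-SVP in the gas phase.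

One more quantity remains for the same structures: the energy of the whole step, from the two molecules on the left to the ring on the right. The optimising level assigns it a -69.9 kcal/mol reaction energy in electronic energy between the separate, relaxed molecules of the two sides at B3LYP-D3(BJ)/def2-SVP in the gas phase. The single points, in the same order, begin with a -79.9 kcal/mol reaction energy in electronic energy between the separate, relaxed molecules of the two sides at PBE0-D3(BJ)/def2-SVP//B3LYP-D3(BJ)/def2-SVP in the gas phase. Then comes a -79.8 kcal/mol reaction energy in electronic energy between the separate, relaxed molecules of the two sides at ωB97X-D/def2-SVP//B3LYP-D3(BJ)/def2-SVP in the gas phase. The third entry is a -75.6 kcal/mol reaction energy in electronic energy between the separate, relaxed molecules of the two sides at ωB97X-D/def2-TZVP//B3LYP-D3(BJ)/def2-SVP in the gas phase. The series closes with a -75.9 kcal/mol reaction energy in electronic energy between the separate, relaxed molecules of the two sides at M06-2X/6-311+G(d,p)//B3LYP-D3(BJ)/def2-SVP in the gas phase.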